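`C[N:5]([SiH3:9])[C:8](OCc1ccccc1)=[O:4]`

A: Start with the left side. N5 carries a methyl group and a silyl group, and it is bonded to C8. C8 bears the carbonyl oxygen O4 and a benzyloxy group. The step as drawn is `C[N:5]([SiH3:9])[C:8](OCc1ccccc1)=[O:4]>>C/[N:5]=[C:8](\OCc1ccccc1)[O:4][SiH3:9]`.

B: What moves?

A: As drawn, from left to right, this step is a 1,3-shift of a silyl group from nitrogen to oxygen. The bond Si9-O4 forms and Si9-N5 breaks. N5-C8 gains double-bond character and C8-O4 drops to a single bond.

B: What would one expect from the structures alone?

A: The forecaster pictured silicon bridging N5 and O4 in a five-coordinate arrangement. It reasoned that silicon would tolerate such a geometry well. It expected that tolerance to ease the climb. It reasoned that the framework would also hold N5 and O4 close to each other.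

B: And the balance between the two sides?

A: The forecaster reasoned that silicon would prefer oxygen over nitrogen. It expected the weaker carbon-nitrogen double bond to offset part of that gain. The forecaster concluded that the product should lie below the reactant.

B: How high is the saddle point, then?

A: For the numbers, barriers are counted from the reactant at its lowest located minimum; unless something else is named they are given in electronic energy, in the gas phase, at ωB97M-V/def2-TZVP//B3LYP-D3(BJ)/def2-SVP. The calculation finds a barrier in electronic energy above the reactant at its lowest located minimum at ωB97M-V/def2-TZVP//B3LYP-D3(BJ)/def2-SVP in the gas phase that comes to 17.7 kcal/mol. The blind forecast of 26.0 kcal/mol for the barrier in electronic energy above the reactant at its lowest located minimum at ωB97M-V/def2-TZVP//B3LYP-D3(BJ)/def2-SVP in the gas phase was 8.3 kcal/mol too high.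

B: That is bare electronic energy. What comes next?

A: Zero-point energy is the vibrational energy that a molecule keeps even in its lowest vibrational level. Including it, the step has a barrier in electronic energy with zero-point energy above the reactant at its lowest located minimum at ωB97M-V/def2-TZVP//B3LYP-D3(BJ)/def2-SVP in the gas phase that comes to 17.2 kcal/mol. In enthalpy, the step shows a barrier in enthalpy above the reactant at its lowest located minimum at ωB97M-V/def2-TZVP//B3LYP-D3(BJ)/def2-SVP in the gas phase that comes to 16.9 kcal/mol.

B: And free energy?

A: The harmonic treatment yields a barrier in free energy (harmonic, 1 atm) above the reactant at its lowest located minimum at ωB97M-V/def2-TZVP//B3LYP-D3(BJ)/def2-SVP in the gas phase that comes to 17.3 kcal/mol. The low modes after Grimme yield a barrier in free energy (low modes after Grimme, 1 atm) above the reactant at its lowest located minimum at ωB97M-V/def2-TZVP//B3LYP-D3(BJ)/def2-SVP in the gas phase that comes to 17.4 kcal/mol.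

B: What about the standard state?

A: The harmonic treatment comes with a barrier in free energy (harmonic, 1 M) above the reactant at its lowest located minimum at ωB97M-V/def2-TZVP//B3LYP-D3(BJ)/def2-SVP in the gas phase that comes to 17.3 kcal/mol, and the low-mode treatment comes with a barrier in free energy (low modes after Grimme, 1 M) above the reactant at its lowest located minimum at ωB97M-V/def2-TZVP//B3LYP-D3(BJ)/def2-SVP in the gas phase that comes to 17.4 kcal/mol.

B: Where does the step lead?

A: The path has a reaction energy of 11.5 kcal/mol in electronic energy between the minima at the two ends of the path at ωB97M-V/def2-TZVP//B3LYP-D3(BJ)/def2-SVP in the gas phase. The geometry level has a reaction energy of 13.2 kcal/mol in electronic energy between the minima at the two ends of the path at B3LYP-D3(BJ)/def2-SVP in the gas phase. The relaxed molecules show a reaction energy of 11.9 kcal/mol in electronic energy between the separate, relaxed molecules of the two sides at ωB97M-V/def2-TZVP//B3LYP-D3(BJ)/def2-SVP in the gas phase. The blind forecast of -4.0 kcal/mol for the reaction energy in electronic energy between the separate, relaxed molecules of the two sides at ωB97M-V/def2-TZVP//B3LYP-D3(BJ)/def2-SVP in the gas phase was 15.9 kcal/mol too low.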